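Let us put the step on the board and read it from left to right: `Clc1ccccc1[N:8]=[N+:5]=[N-:9].N#C[C:4](C#N)=[CH2:2]>>N#C[C:4]1(C#N)[N:8](c2ccccc2Cl)[N:5]=[N:9][CH2:2]1`.

The forecaster pictured a nucleophilic azide meeting an alkene made electron-poor by two cyano groups on one end. As drawn, from left to right, this step is a 1,3-dipolar cycloaddition of an azide to an alkene. Partner A is `[N-:9]=[N+:5]=[N:8]c1ccccc1Cl`, which bears N5, N8 and N9, and partner B is `[CH2:2]=[C:4](C#N)C#N`, which bears C2 and C4.

We read the labels off the drawing together. N8 carries the chlorophenyl ring and stands next to N5, with N9 at the far end of the chain. C4 holds both cyano groups, and C2 is the methylene end. In the product, N8-C4 and N9-C2 are new bonds, and a five-membered ring closes. N5 stands between N8 and N9 in that ring, and C4 stays bonded to C2. The drawing tells us which bonds must form, and it tells us nothing yet about how high the climb is. So let us follow the reasoning from there.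

The forecaster mistakenly reasoned that N9 should carry the larger coefficient of the highest occupied orbital of partner A; in an azide that coefficient lies on the substituted nitrogen, here N8. It reasoned that the lowest unoccupied orbital of partner B should sit mainly on C2, because the cyano groups would polarize the double bond. The forecaster concluded that the strongest orbital interaction should join N9 and C2, and that N8-C4 should stay the longer contact at the saddle point. The forecaster argued that the chlorophenyl ring on N8 should delay N8-C4 further. The forecaster expected a strongly exothermic step, and it reasoned that such a step should have an early transition state. Both forming bonds should then still be long at the saddle point compared with the product bonds. The forecaster argued that the two cyano groups should pull the empty orbital of partner B down and add a strong charge-transfer component. It expected the barrier to sit well below that of an unactivated alkene. It guessed one figure for that barrier and one for each forming bond.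

Now we turn to the calculation and begin at the saddle point. The path has a single stage, and the saddle point has a single imaginary frequency of 423i cm-1. Over that motion, N9-C2 makes up 83% of the stretching of the two forming bonds in the imaginary mode; N8-C4 makes up 17% of the stretching of the two forming bonds in the imaginary mode.

We take the methylene end of the new ring next. Here the optimised structure has N9-C2 measuring 1.87 Å at the transition state and N9-C2 measuring 1.47 Å at the product end of the path. The blind forecast of 2.10 Å for N9-C2 at the transition state came out 0.23 Å too long.

We walk round the ring to the carbon with the two cyano groups. At this corner we read N8-C4 measuring 2.32 Å and N8-C4 measuring 1.48 Å at the product end of the path. The blind forecast of 2.50 Å for N8-C4 at the transition state came out 0.18 Å too long.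

We want a second yardstick beside the lengths: the bond orders are of Wiberg's kind, in the IAO basis and the charges are IAO charges, at B3LYP-D3(BJ)/def2-SVP. The saddle point carries N9-C2 with a bond order of 0.53 at the transition state and N8-C4 with a bond order of 0.21. N9-C2 has covered 52% of the way to its product bond order, and N8-C4 has covered 23% of the way to its product bond order. The two forming bonds have made 38% of their change in bond order on average. The blind forecast that the transition state would be early holds: the saddle point is early.

The bonds inside the two molecules deserve a look as well. Partner A shows N8-N5 with a bond order of 1.44 at the transition state and N9-N5 with a bond order of 2.02, and partner B shows C4-C2 with a bond order of 1.34.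

That leaves the energy of the step, so let us write down our convention. Here the level is ωB97X-D/def2-TZVP//B3LYP-D3(BJ)/def2-SVP in the gas phase, energies are told in electronic energy and a barrier is measured from the separated molecules, save where something else is named. For the step as a whole, the calculation has a reaction energy of -17.9 kcal/mol between the separate, relaxed molecules of the two sides, in electronic energy at ωB97X-D/def2-TZVP//B3LYP-D3(BJ)/def2-SVP in the gas phase. Does a continuum around the molecules move the climb? At B3LYP-D3(BJ)/def2-SVP, in electronic energy, the SMD (solvation model based on density) continuum model of acetonitrile in place of the gas phase moves the barrier, counted from the separated molecules, by 0.1 kcal/mol: the two values count as about the same. We end at the board with the climb itself. Keeping the structures of the saddle point and of the minima on both sides as B3LYP-D3(BJ)/def2-SVP gave them, the barrier in electronic energy above the separated molecules in the gas phase is 8.3 kcal/mol at B3LYP-D3(BJ)/def2-SVP, 16.3 kcal/mol at B3LYP/6-31G(d), 6.9 kcal/mol at B3LYP-D3(BJ)/6-31G(d), 13.1 kcal/mol at ωB97X-D/def2-SVP and 16.7 kcal/mol at ωB97X-D/def2-TZVP. The blind forecast of 14.0 kcal/mol for the barrier in electronic energy above the separated molecules at ωB97X-D/def2-TZVP//B3LYP-D3(BJ)/def2-SVP in the gas phase came out 2.7 kcal/mol too low.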